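`C[C:7](=[CH2:3])[C-:5](c1cccc([N+](=O)[O-])c1)[N+:9](C)=[CH2:2]`

How much does the barrier of this step differ from one level of theory to the next?

The bond that has to be made is C2-C3, in the step drawn as `C[C:7](=[CH2:3])[C-:5](c1cccc([N+](=O)[O-])c1)[N+:9](C)=[CH2:2]>>C[C:7]1=[C:5](c2cccc([N+](=O)[O-])c2)[N:9](C)[CH2:2][CH2:3]1`. No bond is drawn as breaking. C2 is the methylene end on N9, which carries the positive charge, and C3 is the methylene end of the double bond to C7. C5, which carries the negative charge and the nitrophenyl group, stands between C7 and N9. Read across the arrow, C7-C3 drops to a single bond, N9-C2 drops to a single bond, and C5-C7 rises to a double bond. The drawn product has a five-membered ring of C2, C3, C7, C5 and N9, and the charges on C5 and N9 are gone.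

As drawn, from left to right, this step is a 1,5-electrocyclisation of a C-vinyl azomethine ylide.

Two questions are open. How high is the barrier to forming C2-C3, and how far does that number differ from level to level? The saddle point and the minima on both sides were optimised at B3LYP-D3(BJ)/def2-SVP, and every other level here is a single point on those geometries.

The setting, unless another is named: electronic energy, B3LYP-D3(BJ)/def2-SVP, the gas phase, with a barrier measured from the reactant at its lowest located minimum. The calculation gives the step an 11.7 kcal/mol barrier at B3LYP-D3(BJ)/def2-SVP in the gas phase, in electronic energy, above the reactant at its lowest located minimum. Between the two ends of the step it finds a -42.6 kcal/mol reaction energy at B3LYP-D3(BJ)/def2-SVP in the gas phase, in electronic energy, between the reactant and the product, each at its lowest located minimum.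

Now keep the functional and change the basis set. This single point gives the step a 12.0 kcal/mol barrier at B3LYP-D3(BJ)/6-31G(d)//B3LYP-D3(BJ)/def2-SVP in the gas phase, in electronic energy, above the reactant at its lowest located minimum. For reactant and product it yields a -44.4 kcal/mol reaction energy at B3LYP-D3(BJ)/6-31G(d)//B3LYP-D3(BJ)/def2-SVP in the gas phase, in electronic energy, between the reactant and the product, each at its lowest located minimum. Going from B3LYP-D3(BJ)/def2-SVP to B3LYP-D3(BJ)/6-31G(d)//B3LYP-D3(BJ)/def2-SVP, in electronic energy in the gas phase, moves the barrier, counted from the reactant at its lowest located minimum, by 0.3 kcal/mol: the two values count as about the same.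

What comes out when the basis set of the geometries stays and the functional changes? This single point has an 11.0 kcal/mol barrier at PBE0-D3(BJ)/def2-SVP//B3LYP-D3(BJ)/def2-SVP in the gas phase, in electronic energy, above the reactant at its lowest located minimum. The two ends of the step lie apart by a -48.5 kcal/mol reaction energy at PBE0-D3(BJ)/def2-SVP//B3LYP-D3(BJ)/def2-SVP in the gas phase, in electronic energy, between the reactant and the product, each at its lowest located minimum. Going from B3LYP-D3(BJ)/def2-SVP to PBE0-D3(BJ)/def2-SVP//B3LYP-D3(BJ)/def2-SVP, in electronic energy in the gas phase, moves the barrier, counted from the reactant at its lowest located minimum, by 0.7 kcal/mol: the two values count as about the same.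

Next come two levels that differ from the geometries' own in functional and basis set alike. The first of them gives the step a 12.9 kcal/mol barrier at M06-2X/6-311+G(d,p)//B3LYP-D3(BJ)/def2-SVP in the gas phase, in electronic energy, above the reactant at its lowest located minimum. For reactant and product it has a -46.1 kcal/mol reaction energy at M06-2X/6-311+G(d,p)//B3LYP-D3(BJ)/def2-SVP in the gas phase, in electronic energy, between the reactant and the product, each at its lowest located minimum. Going from B3LYP-D3(BJ)/def2-SVP to M06-2X/6-311+G(d,p)//B3LYP-D3(BJ)/def2-SVP, in electronic energy in the gas phase, raises the barrier, counted from the reactant at its lowest located minimum, by 1.2 kcal/mol.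

The second gives the step a 12.0 kcal/mol barrier at ωB97X-D/def2-TZVP//B3LYP-D3(BJ)/def2-SVP in the gas phase, in electronic energy, above the reactant at its lowest located minimum. Its figure for the two ends is a -49.1 kcal/mol reaction energy at ωB97X-D/def2-TZVP//B3LYP-D3(BJ)/def2-SVP in the gas phase, in electronic energy, between the reactant and the product, each at its lowest located minimum. Going from B3LYP-D3(BJ)/def2-SVP to ωB97X-D/def2-TZVP//B3LYP-D3(BJ)/def2-SVP, in electronic energy in the gas phase, moves the barrier, counted from the reactant at its lowest located minimum, by 0.3 kcal/mol: the two values count as about the same.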